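`[CH:2]#[N+:9][S-:7].c1csc([CH:6]=[O:8])c1`

One group separates these two reactions: the hydrogen on C2 of `C#[N+][S-]` is replaced by a methyl group in `CC#[N+][S-]`, and everything else stays as drawn. Both react with the same partner, `O=Cc1cccs1`. For the hydrogen member the whole change reads `[CH:2]#[N+:9][S-:7].c1csc([CH:6]=[O:8])c1>>c1csc([C@H:6]2[S:7][N:9]=[CH:2][O:8]2)c1`, and the methyl member is drawn the same way, with the methyl group on C2.

Follow the atoms. The aldehyde oxygen O8 bonds to C2, the sulfur S7 bonds to the aldehyde carbon C6, and a five-membered ring closes through N9. Two bonds form, C2-O8 and S7-C6, while C2-N9 drops to a double bond and O8-C6 drops to a single bond. The thiophene ring stays as drawn on C6.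

The methyl group sits directly on C2, a reacting atom that gains a bond to O8. S7, the sulfur end of the same partner, is joined to C2 through N9. That leaves three plain questions. What does a methyl group on this carbon do to the barrier? Does the bond at C2 itself look any different at the transition state? And what about the bond at the sulfur end, S7-C6?

For the energies, barriers are counted from the separated molecules; unless something else is named they are given in electronic energy, in the gas phase, at ωB97M-V/def2-TZVP//B3LYP-D3(BJ)/def2-SVP. In the calculation, going from the hydrogen member to the methyl member lowers the barrier in electronic energy above the separated molecules at ωB97M-V/def2-TZVP//B3LYP-D3(BJ)/def2-SVP in the gas phase by 3.0 kcal/mol, from 8.0 kcal/mol to 5.0 kcal/mol.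

Now to the two transition states, bond by bond. By bond order is meant the Wiberg bond order in the IAO basis, by charge the IAO charge, at B3LYP-D3(BJ)/def2-SVP. The transition state is early in both members.

The methyl group stands on C2. The bond to look at now is C2-O8. The two members are about the same in the C2-O8 distance, the charge on S7 and the charge on C6, all at the transition state.

The sulfur end comes next. S7-C6 at the transition state of the methyl member, 2.61 Å, is shorter than that bond at the transition state of the hydrogen member, 2.72 Å. Within the hydrogen member the two new bonds can be set against each other: at the transition state of the hydrogen member, C2-O8 and S7-C6 are about equally far along.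

The atoms of the new carbon-oxygen bond carry the remaining contrast at the transition state. At the carbon end, the charge on C2 at the transition state of the methyl member, 0.25 e, is more positive than that at the transition state of the hydrogen member, 0.07 e. At the oxygen end, the charge on O8 at the transition state of the methyl member, -0.43 e, is more negative than that at the transition state of the hydrogen member, -0.40 e.

Where does each step end, once the ring is closed? For the two ring products, the reaction energy in electronic energy between the separate, relaxed molecules of the two sides at ωB97M-V/def2-TZVP//B3LYP-D3(BJ)/def2-SVP in the gas phase for the hydrogen member, -37.7 kcal/mol, is lower than that for the methyl member, -36.4 kcal/mol.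

The calculation also holds a second pair of barriers, and the barrier in electronic energy above the separated molecules at B3LYP-D3(BJ)/def2-SVP in the gas phase for the methyl member, 1.6 kcal/mol, is lower than that for the hydrogen member, 4.2 kcal/mol.

Which distance at the transition state goes along with the barrier in this pair?

In this pair the lower barrier in electronic energy above the separated molecules at ωB97M-V/def2-TZVP//B3LYP-D3(BJ)/def2-SVP in the gas phase goes with the shorter S7-C6 distance at the transition state.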